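Note to self: one change, two ketene plus acetylene reactions. The fluoro member, `O=[C:8]=[C:6](F)F.[CH:1]#[CH:4]>>O=[C:8]1[C:6](F)(F)[CH:4]=[CH:1]1`, has two fluorines on C6. The methoxymethyl member, `COC[C:6](COC)=[C:8]=O.[CH:1]#[CH:4]>>COC[C:6]1(COC)[C:8](=O)[CH:1]=[CH:4]1`, has two methoxymethyl groups there. In both, C6-C4 forms and C8-C1 forms. C6-C8 drops to a single bond, and C1-C4, a triple bond as drawn, is a double bond in the product. Each product as drawn has a four-membered ring. The varied group sits directly on a reacting atom, and C8 next to it carries the oxygen.

The forecaster reasoned that the decisive event would be attack of the alkyne on the central carbon C8. Two fluorines should drain electron density from the ketene by inductive pull and leave C8 more electrophilic. Fluorine should also sit more happily on a tetrahedral carbon, and the forecaster thought the small fluorines would leave the approach to C6 open. The two methoxymethyl groups were expected to donate weakly and blunt C8. The forecaster argued that they would also add repulsion at the forming C6-C4 bond. The forecaster concluded that the fluoro member would have the lower barrier, and it guessed a figure for the gap.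

The level is ωB97M-V/def2-TZVP//B3LYP-D3(BJ)/def2-SVP in the gas phase and the energies are given in electronic energy, unless something else is named; a barrier is counted from the separated molecules. On the direction of the effect, the blind forecast that the fluoro member would have the lower barrier holds: the barrier in electronic energy above the separated molecules at ωB97M-V/def2-TZVP//B3LYP-D3(BJ)/def2-SVP in the gas phase for the methoxymethyl member, 35.2 kcal/mol, is higher than that for the fluoro member, 11.1 kcal/mol. The blind forecast of 8.0 kcal/mol for the gap by which the fluoro member would lie below the other, both barriers taken in electronic energy above the separated molecules at ωB97M-V/def2-TZVP//B3LYP-D3(BJ)/def2-SVP in the gas phase, came out 16.1 kcal/mol too small. In the calculation, the barrier in electronic energy above the separated molecules at ωB97M-V/def2-TZVP//B3LYP-D3(BJ)/def2-SVP in the gas phase of the fluoro member lies 24.1 kcal/mol below that of the methoxymethyl member.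

Now the two transition states. The charges are IAO charges and the bond orders are of Wiberg's kind, in the IAO basis, at B3LYP-D3(BJ)/def2-SVP. The varied group stands on C6. The bond to ask about now is C6-C4. The share of its change in bond order that C6-C4 has made at the transition state of the methoxymethyl member, 27%, is larger than that at the transition state of the fluoro member, 11%. Then C8-C1, at the neighbouring atom. The share of its change in bond order that C8-C1 has made at the transition state of the fluoro member, 35%, is smaller than that at the transition state of the methoxymethyl member, 65%. Within each member, at the transition state of the fluoro member, C8-C1 is further along than C6-C4, and at the transition state of the methoxymethyl member, C6-C4 is less advanced than C8-C1.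

How far along the path does each one sit? The transition state of the fluoro member is early, and the transition state of the methoxymethyl member is central. And where does the step end? The reaction energy in electronic energy between the separate, relaxed molecules of the two sides at ωB97M-V/def2-TZVP//B3LYP-D3(BJ)/def2-SVP in the gas phase for the fluoro member, -72.0 kcal/mol, is lower than that for the methoxymethyl member, -40.9 kcal/mol.

Next the charges, beginning at the atom that carries the group. The charge on C6 at the transition state of the fluoro member, 0.38 e, is more positive than that at the transition state of the methoxymethyl member, -0.13 e. On the alkyne carbon bonding to C6, the charge on C4 at the transition state of the fluoro member, -0.11 e, is more negative than that at the transition state of the methoxymethyl member, -0.08 e. And at C8, the charge on C8 at the transition state of the fluoro member, 0.27 e, is more negative than that at the transition state of the methoxymethyl member, 0.33 e.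

Does the charge on C8 go along with the barrier here?

In this pair the lower barrier in electronic energy above the separated molecules at ωB97M-V/def2-TZVP//B3LYP-D3(BJ)/def2-SVP in the gas phase goes with the less positive charge on C8 at the transition state.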